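Which bonds have to be made here, and which bonds change their drawn order, as you read this reaction from left to right: `C[N-:4][N+:5]#[C:2]C(F)(F)F.NC(=O)[CH:8]=[CH2:9]>>C[N:4]1[N:5]=[C:2](C(F)(F)F)[C@H:8](C(N)=O)[CH2:9]1`? As drawn, from left to right, this step is a 1,3-dipolar cycloaddition of a nitrile imine to an alkene.

Two bonds form, C2-C8 and N4-C9. And what is broken? No bond breaks outright. C8-C9, the double bond of the alkene, drops to a single bond. C2-N5 is drawn as a triple bond on the left and as a double bond on the right.

Now take the molecules in turn. What do you find in `C[N-:4][N+:5]#[C:2]C(F)(F)F`? This is the nitrile imine, and you can walk along it from its methyl group. N4 carries that methyl group and a formal negative charge. N5 is the next atom along and carries a formal positive charge. C2, at the other end of the triple bond, carries the trifluoromethyl group and no hydrogen.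

And the partner? The alkene `[CH2:9]=[CH:8]C(N)=O` has two different ends. C8 carries one hydrogen and the primary amide group, and C9 is the unsubstituted methylene end, with two hydrogens.

Which end meets which? Read the labels: C2 bonds to C8, the carbon with the amide group, and N4 bonds to C9, the methylene end. No hydrogen moves, and every atom of both molecules stands in the product.

What is new in `C[N:4]1[CH2:9][C@@H:8](C(N)=O)[C:2](C(F)(F)F)=[N:5]1`? The two new bonds close a five-membered ring, N4 and N5 carry no formal charge, and C8 is a stereocentre, bearing its hydrogen and the amide group.

Counted from the complex of the two partners: electronic energies, gas phase, geometries from B3LYP-D3(BJ)/def2-SVP throughout. At B3LYP-D3(BJ)/def2-SVP the saddle point lies 1.5 kcal/mol below the separated molecules and above the complex to which they first bind, 6.6 kcal/mol below them: the barriers here count from that complex. One caution: in a basis of this size each partner borrows the other's basis functions once the two are close, which lowers the complex and the transition state by a few kcal/mol against the separated molecules (basis-set superposition). Between B3LYP-D3(BJ)/def2-SVP and ωB97M-V/def2-TZVP this step's barrier moves by +3.3 kcal/mol: from 5.1 kcal/mol to 8.4 kcal/mol. Among the 285 steps of its class computed alike the median move is +1.8 kcal/mol; between +0.5 kcal/mol and +3.1 kcal/mol lie eight of ten: this step lies over the upper end of that span. In eight of ten or more of these steps the class's median, added to the barrier at B3LYP-D3(BJ)/def2-SVP, gave the barrier at ωB97M-V/def2-TZVP to within 1.3 kcal/mol: on a next step of the class computed alike allow for that much. For this step the sum did not come within the allowance: 6.9 kcal/mol, 1.5 kcal/mol from its barrier at ωB97M-V/def2-TZVP; taken as it is, the barrier at B3LYP-D3(BJ)/def2-SVP misses that at ωB97M-V/def2-TZVP by 3.3 kcal/mol; this step is one of the 285 steps counted.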